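Note to self, straight from the drawing: `COC[C:7]#[N+:3][S-:8].C1COC([C:1]#[N:5])O1>>COC[c:7]1[n:3][s:8][c:1](C2OCCO2)[n:5]1`. A methoxymethyl group sits on C7, its methylene carbon bearing two hydrogens and the methoxy oxygen, and the cyano carbon C1 sits on a ring carbon bearing one hydrogen and two oxygens. As drawn, from left to right, this step is a 1,3-dipolar cycloaddition of a nitrile sulfide to a cyano group.

On the left, the nitrile sulfide `COC[C:7]#[N+:3][S-:8]` is a chain: C7 triple-bonded to N3, N3 bonded to S8, with a formal plus charge on N3 and a formal minus charge on S8. S8 is the chain end and carries nothing but N3. Its partner `[N:5]#[C:1]C1OCCO1` is a saturated ring of five atoms, two oxygens and three carbons, with a cyano group on the carbon between the oxygens. In that cyano group C1 is the carbon and N5 the nitrogen, which carries nothing but C1. On the right, `COC[c:7]1[n:3][s:8][c:1](C2OCCO2)[n:5]1` has a new ring of five atoms. Going round it: C7, N3, S8, C1, N5. New on the product side are C7-N5 and S8-C1, the two bonds that close this ring. No bond is gone. C7-N3 and N5-C1, triple on the left, are ring bonds on the right. N3 and S8 carry no formal charge there.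

All energies are electronic energies in the gas phase; the geometries come from B3LYP-D3(BJ)/def2-SVP and stay the same at both levels; by reaction energy is meant the difference between the separate, relaxed molecules of the two sides. For this step the calculation gives a reaction energy of -48.8 kcal/mol at B3LYP/def2-SVP and of -56.0 kcal/mol at B3LYP-D3(BJ)/def2-SVP; that is a shift of -7.2 kcal/mol. In this class, with 68 steps counted, the same change of level shifts the reaction energy by -7.0 kcal/mol in the median, by -7.9 kcal/mol to -5.9 kcal/mol in eight of ten; this step is not among those counted; it lies inside that span. On a further step of the class, take 7.0 kcal/mol off its reaction energy at B3LYP/def2-SVP to estimate the one at B3LYP-D3(BJ)/def2-SVP, usually to within 1.1 kcal/mol, as far as that span reaches from the median; such a margin covers the move from one level to the other and says nothing of the error left at the second. For this step the rule yields -48.8 kcal/mol less 7.0 kcal/mol, that is -55.8 kcal/mol; the value computed at B3LYP-D3(BJ)/def2-SVP is -56.0 kcal/mol, a gap of 0.2 kcal/mol, inside the margin; taken over unchanged, the value at B3LYP/def2-SVP would lie 7.2 kcal/mol from the one at B3LYP-D3(BJ)/def2-SVP.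

How often such an estimate holds was counted on some computed cases of the class; for further cases it may hold less often.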